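`CC(C)(C)CC[S@@H+:8][Si-:9](C)C>>CC(C)(C)CC[S:8][SiH:9](C)C`

`C[Si-:9](C)[S@@H+:8]CCc1cc(F)cc(F)c1>>C[SiH:9](C)[S:8]CCc1cc(F)cc(F)c1`

Taken from left to right as drawn, each of the two reactions is a shift of a hydrogen from sulfur to silicon in the Lewis adduct of a silylene with a single thiol molecule, the second half of the insertion into the S-H bond, computed in the gas phase.

What stays the same in both reactions: the reacting core, the three named atoms S8, Si9 and H8, and the change at them. Notes for later, starting with the left-hand side of the tert-butyl member and of the 3,5-difluorophenyl member. There S8 carries H8, Si9 and a carbon chain, and has a formal plus charge. Si9 carries two methyl groups and S8, and has a formal minus charge. On the right-hand side stands an uncharged molecule with the former H8 on Si9. The new bond is Si9-H8, and S8-H8 is lost. Neighbour count: S8 has three on the left and two on the right; Si9 has three on the left and four on the right. Now the one group that is changed. The tert-butyl member has a tert-butyl group at the end of its chain, and the 3,5-difluorophenyl member has a 3,5-difluorophenyl ring there. The chain is two methylene carbons long and its other end is bonded to S8. On both sides of each reaction, then, the changed group sits further off, two methylene carbons away from S8.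

Lower means further towards the negative; at 1.0 kcal/mol or less apart, two reaction energies are too close to call; the reaction energies compared are electronic ones, for the gas phase; reactants and products keep the structures optimised at B3LYP-D3(BJ)/def2-SVP, at whichever level their energy is computed; for both members the reaction energy is taken between the reactant and the product, each at its lowest located minimum, right-hand side less left-hand side.

At M06-2X/def2-TZVP the tert-butyl member shows a reaction energy of -53.7 kcal/mol, the 3,5-difluorophenyl member one of -55.9 kcal/mol; the two differ by 2.2 kcal/mol, with the 3,5-difluorophenyl member the lower.

The tert-butyl member has a reaction energy of -54.1 kcal/mol at ωB97M-V/def2-TZVP, the 3,5-difluorophenyl member one of -56.2 kcal/mol; the two differ by 2.1 kcal/mol, with the 3,5-difluorophenyl member the lower.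

Run the 3,5-difluorophenyl member's reaction forwards and the tert-butyl member's backwards, on paper: the energy of that exchange is the 3,5-difluorophenyl member's reaction energy less the tert-butyl member's.

The step from M06-2X/def2-TZVP to ωB97M-V/def2-TZVP changes the reaction energy of the tert-butyl member by -0.4 kcal/mol and that of the 3,5-difluorophenyl member by -0.3 kcal/mol; the difference was -2.2 kcal/mol and becomes -2.1 kcal/mol: a change of 0.1 kcal/mol.

In this class, where 123 pairs of 117 reactions are counted, a pair's difference changes by a median of 0.1 kcal/mol, against 0.6 kcal/mol for a reaction energy alone, both as sizes; in eight pairs out of ten the change is 0.3 kcal/mol or less; a lower member can be named at M06-2X/def2-TZVP in 66 pairs: at ωB97M-V/def2-TZVP the same member is lower in 60, the other in none, and the call is too close in 6; this pair is one of the pairs counted for the class.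

On a further pair from this class, no correction is applied: the difference at M06-2X/def2-TZVP is taken over at ωB97M-V/def2-TZVP, and eight times out of ten that misses by 0.3 kcal/mol or less; the lower member stays the lower in 60 of 66 pairs that can be ranked; for a single reaction energy the median shift is 0.6 kcal/mol: at least twice a difference's 0.1 kcal/mol; whether either level is right in itself, these counts do not say.

This pair's own difference changes by 0.1 kcal/mol between the two settings, within the rule's 0.3 kcal/mol; at M06-2X/def2-TZVP as at ωB97M-V/def2-TZVP, the lower reaction energy belongs to the 3,5-difluorophenyl member.

How often such an estimate holds was counted on some computed cases of the class; for further cases it may hold less often.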